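Here is the problem as it is set. We are given `C=[C:2]([NH:9][CH:3](N)O)[CH2:5]C>>C=[C-:2]/[NH+:9]=[C:3](\N)O.C[CH3:5]`, a single step in which the reactant `C=C(CC)NC(N)O` falls apart into `C=[C-]/[NH+]=C(\N)O` and `CC`. How high is the barrier, and what kind of transition state stands at its top? On the convention: barriers are counted from the reactant as the data set optimised it on its own; unless something else is named they are given in electronic energy, in the gas phase, at B3LYP-D3/TZVP. The RGD1 data set gives the energies, at B3LYP-D3/TZVP; ours, on the set's geometries, are the bond orders and charges, at B3LYP-D3(BJ)/def2-SVP; the set assigned the saddle point to this reaction with a trained classifier, and it reports no path followed from it at a DFT level.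

We read the structures. In the reactant, C2 is a vinylic carbon that carries the ethyl group through C5 and the nitrogen N9. N9 is bonded to C3, and C3 carries an amino group, a hydroxyl group and the hydrogen H3. In the products, the former H3 sits on C5, and the two-carbon fragment is ethane. So three bonds change as drawn: C5-H3 forms, C5-C2 breaks, C3-H3 breaks. The fragment that remains is drawn with a negative formal charge on C2 and a positive one on N9, and with a double bond between N9 and C3. The reacting atoms H3, C3, N9, C2 and C5 make a ring of five atoms at the saddle point.

What would one say from the drawing alone? The forecaster reasoned that H3 leaves C3 as a hydride. It thought that the amino and hydroxyl groups on C3 and the lone pair on N9 should support the positive character that builds up there. The forecaster expected the ring of five atoms to be an uncomfortable frame for such a transfer. It argued that a strong bond between two carbons has to be cut while a hydride goes onto an alkyl carbon, so the barrier should be very high. The forecaster pictured the hydrogen roughly between its two carbons, with C3-H3 clearly lengthened. It expected the saddle point to be late in the cleavage of C5-C2, with that bond strongly stretched.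

Now the geometry. The calculation places C5-H3 at 1.33 Å and C5-C2 at 2.43 Å and C3-H3 at 1.43 Å at the transition state. On the breaking bond to hydrogen: the forecast of 1.40 Å for C3-H3 is 0.03 Å shorter than the calculated value and counts as a hit. On the breaking bond between the carbons: the forecast of 2.12 Å for C5-C2 is 0.31 Å shorter than the calculated value.

How far has each bond changed? We need a definition: by bond order is meant the Wiberg bond order in the IAO basis, by charge the IAO charge, at B3LYP-D3(BJ)/def2-SVP on the data set's geometries. The calculation gives a C5-H3 bond order of 0.54 at the transition state, a C5-C2 bond order of 0.31 and a C3-H3 bond order of 0.40. On the average of the three: the three forming and breaking bonds have made 60% of their change in bond order on average. On the position of the saddle point: this is a late transition state. For the bond between C3 and N9 the calculation gives a C3-N9 bond order of 1.06 at the transition state. Where does the charge sit? The calculation gives a charge of -0.36 e on C5 and a charge of 0.24 e on C3.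

Now the energies. For the step as written the calculation gives a reaction energy in electronic energy at B3LYP-D3/TZVP in the gas phase (between the molecules of the two sides, each as the data set optimised it on its own) that comes to 51.8 kcal/mol. For the way back it gives a reverse barrier in electronic energy at B3LYP-D3/TZVP in the gas phase (above the separate products, each as the data set optimised it on its own) that comes to 50.8 kcal/mol. For the forward direction, which is what we were asked, it gives a barrier in electronic energy at B3LYP-D3/TZVP in the gas phase (above the reactant as the data set optimised it on its own) that comes to 102.5 kcal/mol. On the barrier height: the blind forecast of 68.0 kcal/mol for the barrier in electronic energy at B3LYP-D3/TZVP in the gas phase (above the reactant as the data set optimised it on its own) lies 34.5 kcal/mol under the calculated value.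

Answer: a barrier of 102.5 kcal/mol in electronic energy at B3LYP-D3/TZVP in the gas phase (above the reactant as the data set optimised it on its own); a late transition state.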